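`Fc1cc(F)cc(/[CH:2]=[CH:4]/[CH:5]=[CH:7]\[CH:8]=[CH2:1])c1`

Which bonds change in the step below, and what barrier does the calculation give for it? An aryl group sits on C2 at one end of the reacting chain, and the other end, C1, is an unsubstituted methylene end, as the reaction shows: `Fc1cc(F)cc(/[CH:2]=[CH:4]/[CH:5]=[CH:7]\[CH:8]=[CH2:1])c1>>Fc1cc(F)cc([C@@H:2]2[CH2:1][CH:8]=[CH:7][CH:5]=[CH:4]2)c1`. As drawn, from left to right, this step is a 6 pi electrocyclic ring closure.

The reactant is an open chain of six carbons, running C2, C4, C5, C7, C8, C1, with three double bonds: C4-C2, C7-C5 and C1-C8. C2 bears one hydrogen atom besides the aryl group, and C1 bears two hydrogen atoms. C4, C5, C7 and C8 bear one hydrogen atom each and carry no other substituent. The aryl group is a benzene ring with two fluorine atoms, each meta to the ring carbon joined to C2. Across C4-C2 the aryl group and C5 are drawn trans. Across C7-C5 the chain atoms C4 and C8 are drawn cis.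

One new bond forms: C1-C2 joins the two ends of the chain. C1-C8, C7-C5 and C4-C2 each drop to a single bond, while C8-C7 and C5-C4, single in the reactant, each rise to a double bond. The benzene ring and its fluorine atoms keep all their bonds as drawn. The product has a new six-membered carbon ring with two double bonds. C2 is now a stereocentre in that ring, bearing the aryl group, one hydrogen atom, C1 and C4, and C1 is a ring methylene between C2 and C8.

Barriers from the reactant at its lowest located minimum, in electronic energy, in the gas phase, on geometries optimised at B3LYP-D3(BJ)/def2-SVP. -0.7 kcal/mol: by so much this step's barrier moves from M06-2X/def2-TZVP, 29.9 kcal/mol, to ωB97M-V/def2-TZVP, 29.2 kcal/mol. Among the 171 steps of its class computed alike the median move is -0.4 kcal/mol; between -1.0 kcal/mol and +0.2 kcal/mol lie eight of ten: this step lies inside that span. The class's median move, -0.4 kcal/mol, is small: what counts on a next step of this class computed alike is the allowance: the barrier at M06-2X/def2-TZVP with the median added came within 0.6 kcal/mol of the barrier at ωB97M-V/def2-TZVP in eight of ten or more of these steps. This step's own sum, 29.5 kcal/mol, misses its barrier at ωB97M-V/def2-TZVP by 0.3 kcal/mol: within the allowance; without the median added the miss is 0.7 kcal/mol; this step is one of the 171 steps counted.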